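On seeing the structures, the forecaster thought of the four-membered ring before anything else. The step is drawn as `COC(=O)C[C:8]1=[CH:7][C:1](=O)[C:9]1(C)C>>COC(=O)C[C:8]([CH:7]=[C:1]=O)=[C:9](C)C`. The step drawn here, read from left to right, is an electrocyclic ring opening of a cyclobutenone to a vinylketene.

Read atom by atom, the left-hand structure has a ring made of C1, C7, C8 and C9. C1 bears the carbonyl oxygen and is bonded to C7 and to C9. C9 is quaternary and carries two methyl groups. C8 is joined to C7 by the ring double bond and carries a methylene group that leads on to the methyl ester. Between the two sides of the drawing, C1-C9 breaks, C1-C7 rises to a double bond, C8-C9 rises to a double bond, and C7-C8 drops to a single bond. On the right-hand side C1 is the central carbon of the ketene, and C9 is one end of an alkene that still carries both methyl groups.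

From these structures the forecaster reasoned toward a barrier. It reasoned that the two methyl groups on C9 would stabilise the developing alkene. It also reasoned that they should help the electron-rich end of the opening ring donate into the forming ketene. The barrier was expected to come out below that of a bare cyclobutenone on that account. The forecaster thought that the ester-bearing side chain on C8 would stay largely a spectator. It reasoned that the carbonyl group at C1 would accept the electron pair from the breaking bond. The forecaster concluded with a single figure for the barrier that would reflect this tempering.

The forecaster pictured a concerted opening with the breaking bond stretched but still strongly interacting at the transition state. It expected the methyl groups to be only partly rotated there. A definite C1-C9 distance was guessed for that point. The forecaster concluded that the transition state would be neither clearly early nor clearly late but central.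

The calculation can now speak to these points in turn. Unless something else is named, an energy here is an electronic energy at M06-2X/def2-TZVP on geometries from B3LYP-D3(BJ)/def2-SVP in the gas phase, and a barrier is counted from the minimum at the reactant end of the path. On this surface, the path runs in one stage, and the saddle point between the two minima has a single imaginary frequency of 476i cm-1.

How high does the path climb from the cyclobutenone? The computed profile has a barrier in electronic energy above the minimum at the reactant end of the path at M06-2X/def2-TZVP//B3LYP-D3(BJ)/def2-SVP in the gas phase that comes to 31.3 kcal/mol. The blind forecast of 27.0 kcal/mol for the barrier in electronic energy above the minimum at the reactant end of the path at M06-2X/def2-TZVP//B3LYP-D3(BJ)/def2-SVP in the gas phase was 4.3 kcal/mol too low. The step as a whole has a reaction energy of -0.2 kcal/mol in electronic energy between the minima at the two ends of the path at M06-2X/def2-TZVP//B3LYP-D3(BJ)/def2-SVP in the gas phase.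

The geometry of the breaking bond is the next question. The optimised structures have a C1-C9 distance of 1.57 Å at the reactant end of the path and a C1-C9 distance of 2.13 Å at the transition state. For this distance, the forecast of 2.12 Å for C1-C9 was 0.01 Å too short, which counts as a hit.

What remains is the look of the transition state, and for that the electronic structure is needed. By bond order is meant the Wiberg bond order in the IAO basis, by charge the IAO charge, at B3LYP-D3(BJ)/def2-SVP. The carbonyl carbon comes with 0.37 e on C1 at the reactant end of the path and 0.39 e on C1 at the transition state. The other end of the breaking bond comes with 0.00 e on C9 at the reactant end of the path and -0.05 e on C9 at the transition state. The computed saddle point has C1-C9 with a bond order of 0.39, and C1-C9 stands at 60% of its change in bond order. The other bonds that change stand as C1-C7 with a bond order of 1.36, C8-C9 with a bond order of 1.30 and C7-C8 with a bond order of 1.37. The blind forecast that the transition state would be central holds: this is a central transition state.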